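Exam question: follow this reaction from its two reactants to its product, and state where the transition state lies and how high the barrier is.

One reactant is `Fc1cccc([C:7]#[N+:4][O-:5])c1`. C7 carries a benzene ring with a fluorine atom meta to it, and C7 is joined by a triple bond to N4, which carries O5; as drawn, N4 has a formal positive charge and O5 a formal negative charge. The other reactant is `FC(F)(F)[C:2]#[CH:6]`. There C2 carries the trifluoromethyl group, C6 carries one hydrogen, and a triple bond joins C2 and C6. The product as drawn is `Fc1cccc(-[c:7]2[n:4][o:5][c:2](C(F)(F)F)[cH:6]2)c1`. Its new ring has five members, with the nitrogen and the oxygen as neighbours. The ring atoms are C7, N4, O5, C2 and C6; the benzene ring stays on C7, the trifluoromethyl group stays on C2, and the hydrogen stays on C6. The formal charges of N4 and O5 are absent from this structure.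

Two bonds form: C7-C6 is a new bond between the carbon with the benzene ring and the carbon with the hydrogen, and O5-C2 is a new bond between the oxygen and the carbon with the trifluoromethyl group. C7-N4 and C6-C2 are drawn triple in the reactants and stand as ring bonds in the product. As drawn, from left to right, this step is a 1,3-dipolar cycloaddition of a nitrile oxide to an alkyne.

For the energies below, the setting, unless another is named: electronic energy, B3LYP-D3(BJ)/def2-SVP, the gas phase, with a barrier measured from the complex of the two partners. Throughout, by bond order is meant the Wiberg bond order in the IAO basis. The pairs to watch along the path are C7 with C6 and O5 with C2. 3% into the stretch of the path in which the bonds change, the electronic energy at B3LYP-D3(BJ)/def2-SVP in the gas phase stands at 9.0 kcal/mol above the complex of the two partners; C7-C6 is 2.51 Å long (bond order 0.08), O5-C2 is 2.50 Å long (0.07).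

Where does the transition state lie? The transition state comes at 25% of the stretch of the path in which the bonds change. Is it early or late? Early or late is judged here by the bond orders: on average the two forming bonds have come 19% of their way at the transition state (early under 40%, late over 60%), which makes it early; the place on the way, in per cent of the stretch, is a second measure. How high is the barrier? The saddle point carries a barrier of 12.8 kcal/mol above the complex of the two partners, in electronic energy at B3LYP-D3(BJ)/def2-SVP in the gas phase. The same saddle point carries a barrier of 15.0 kcal/mol above the complex of the two partners, in electronic energy at ωB97M-V/def2-TZVP//B3LYP-D3(BJ)/def2-SVP in the gas phase. The path runs in one stage.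

Then C7-C6 and O5-C2 are the bonds to read again. 49% into the stretch of the path in which the bonds change, the electronic energy at B3LYP-D3(BJ)/def2-SVP in the gas phase stands at 3.0 kcal/mol above the complex of the two partners; C7-C6 is 1.92 Å long (bond order 0.65), O5-C2 is 2.09 Å long (0.46).

The point at 49% of that stretch is not the path's end: its energy stands 82.7 kcal/mol above the minimum at the product end of the path. The calculation gives a reaction energy that comes to -79.7 kcal/mol between the minima at the two ends of the path, in electronic energy at B3LYP-D3(BJ)/def2-SVP in the gas phase.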